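Can you walk me through how the hydrogen crosses this ylide, and how high the pass is on the way?

Gladly, and we start with the drawing: `C[N+:3](=[CH2:6])[CH-:8][C:5](C=O)=[C:7](C)[CH3:4]>>C[N:3]([CH3:6])/[CH:8]=[C:5](/C=O)[C:7](C)=[CH2:4]`. On the left, N3 carries a methyl group, a double bond to the methylene carbon C6, and a single bond to C8. Formally, N3 is positive and C8 negative. C8 is joined to C5, which bears the aldehyde group and a double bond to C7. C7 holds two methyl groups, and one of them, C4, is the carbon that gives up H4. Walk from C4 through C7, C5, C8 and N3 and you reach C6, the sixth atom of the chain. The step drawn here, read from left to right, is a [1,6] shift of hydrogen from a methyl group, cis to the dipole on the far carbon of the vinyl group, to the methylene end of a vinyl azomethine ylide, giving an N-methyl-1-aminodiene.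

Now compare the two sides. H4-C6 forms and H4-C4 breaks. In the drawn product, C4-C7 rises to a double bond, as does C5-C8, while C7-C5 drops to a single bond and N3-C6 drops to a single bond too. The formal charges are gone on the right: N3 is a neutral amine nitrogen with two methyl groups, C6 being one of them, and C4 is a methylene end on C7. The aldehyde group stays on C5.

The drawing leaves open where on the path the saddle point lies and what it costs. For the energies to come, unless the sentence names something else, read every energy as electronic energy at B3LYP-D3(BJ)/def2-SVP in the gas phase and every barrier as measured from the minimum at the reactant end of the path. Likewise, by bond order is meant the Wiberg bond order in the IAO basis.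

The atom to watch is H4, between C4 and C6. Where does the transition state lie? The transition state comes at 37% of the stretch of the path in which the bonds change. There, H4 is shared by C6 and C4: the point at 37% of the stretch of the path in which the bonds change has an electronic energy at B3LYP-D3(BJ)/def2-SVP in the gas phase of 2.3 kcal/mol above the minimum at the reactant end of the path, with 1.57 Å for H4-C6 (bond order 0.31), 1.25 Å for H4-C4 (0.62). At the transition state, H4-C4 and H4-C6 are about equally far along.

Is this transition state early or late? Early or late is judged here by the bond orders: on average the two forming and breaking bonds have come 29% of their way at the transition state (early under 40%, late over 60%), which makes it early; the place on the way, in per cent of the stretch, is a second measure.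

How high is the pass? In the calculation the climb comes out as a 2.3 kcal/mol barrier in electronic energy above the minimum at the reactant end of the path at B3LYP-D3(BJ)/def2-SVP in the gas phase. Beside it stands a 4.8 kcal/mol barrier in electronic energy above the minimum at the reactant end of the path at ωB97M-V/def2-TZVP//B3LYP-D3(BJ)/def2-SVP in the gas phase.

The path has a single stage. Stay with H4 and look at C6 and C4 once more: the point at 96% of the stretch of the path in which the bonds change has an electronic energy at B3LYP-D3(BJ)/def2-SVP in the gas phase of 20.0 kcal/mol below the minimum at the reactant end of the path, with 1.10 Å for H4-C6 (bond order 0.89), 1.98 Å for H4-C4 (0.05). The point at 96% of that stretch is not the path's end: its energy stands 7.3 kcal/mol above the minimum at the product end of the path. The step as drawn carries a -27.3 kcal/mol reaction energy in electronic energy between the minima at the two ends of the path at B3LYP-D3(BJ)/def2-SVP in the gas phase.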